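The bonds to be made and broken stand in `O[c:9]1[c:5](O)[c:8](O)[nH][cH:7]1>>O[C:9]1=[C:5](O)[C@:8]2(O)N[C@H:7]12`: C8-C7 is the one bond to be made, and none is to be broken. Its class: steps of two public data sets, computed anew, in which bonds between the same elements form, break and change their order in the same pattern. The reactant, `O[c:9]1[cH:7][nH][c:8](O)[c:5]1O`, is a pyrrole, a five-membered ring of four carbon atoms and one nitrogen, and the nitrogen carries its hydrogen atom. Going round the ring from the nitrogen, the atoms are C8, C5, C9 and C7, and C7 is bonded back to the nitrogen. Three of the four carbon atoms, C8, C5 and C9, each carry a hydroxyl group, and C7 carries a hydrogen atom. A single molecule reacts, and the same atoms stand on both sides of the arrow. Written with localised double bonds, the ring has them at C8-C5 and C9-C7, with C5-C9 as the single bond between them. C8 and C7 are not bonded to each other in the reactant; each is bonded to the nitrogen. In the same step, C8-C5 drops to a single bond, C9-C7 drops to a single bond, and C5-C9 rises to a double bond. The product, `O[C:9]1=[C:5](O)[C@:8]2(O)N[C@H:7]12`, is bicyclic: the new bond C8-C7 closes a three-membered ring with the nitrogen and a four-membered ring with C5 and C9, and the two rings share that bond. C8 keeps its hydroxyl group and C7 its hydrogen atom, and each is now a drawn stereocentre. The hydroxyl groups on C5 and C9 stand on the new double bond, and the nitrogen keeps its hydrogen atom. Both barriers are electronic energies in the gas phase, counted from the minimum at the reactant end of the path, on geometries from B3LYP-D3(BJ)/def2-SVP. At M06-2X/def2-TZVP this step's barrier is 86.3 kcal/mol, at ωB97M-V/def2-TZVP 84.5 kcal/mol: a move by -1.8 kcal/mol. For that change the class's median is -1.2 kcal/mol over 60 steps computed alike; eight of ten lie between -1.9 kcal/mol and -0.7 kcal/mol; this step lies inside that span. Add the class's median to a barrier at M06-2X/def2-TZVP: in eight of ten or more of these steps the sum lay within 0.7 kcal/mol of the barrier at ωB97M-V/def2-TZVP; on a next step of the class allow for as much. For this step too the sum came within the allowance: 85.1 kcal/mol, 0.6 kcal/mol from its barrier at ωB97M-V/def2-TZVP; taken as it is, the barrier at M06-2X/def2-TZVP misses that at ωB97M-V/def2-TZVP by 1.8 kcal/mol; this step is itself among the 60 steps counted.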